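`C[C:9]1=[CH:2][C@@H:8](c2ccncc2)[O:6]1>>C[C:9](/[CH:2]=[CH:8]/c1ccncc1)=[O:6]`

`CC(C)O[C@H:8]1[CH:2]=[C:9](C)[O:6]1>>CC(C)O/[CH:8]=[CH:2]/[C:9](C)=[O:6]`

Taken from left to right as drawn, the one reaction is a four-electron ring opening of a 2H-oxete and so is the other.

What stays the same in both reactions is the frame that takes part in the change. On the left-hand side of each stands a four-membered ring of three carbons and one oxygen. Going round it, the atoms run C9, C2, C8, O6 and back to C9, with a double bond between C9 and C2 and a methyl group on C9. C8 carries one hydrogen and the group that varies. On the right-hand side of each stands an open chain: a methyl ketone with a carbon-carbon double bond next to its carbonyl. The bond O6-C8 is gone, and the ring with it. O6-C9 rises to a double bond, C2-C8 rises to a double bond, and C9-C2 drops to a single bond.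

The one change from member to member is the group on C8. In the 4-pyridyl member it is a pyridine ring, joined through the ring carbon opposite its nitrogen. In the isopropoxy member it is an isopropyl group, joined through an oxygen atom. On the left-hand side, that group stands directly on the carbon of the broken bond O6-C8. On the right-hand side, it stands on that same atom, now one end of the double bond C2-C8.

A difference of 1.0 kcal/mol or less is too close to call; above that, the lower reaction energy is the more negative or less positive one; structures are not part of the comparison: reactants and products are the gas-phase ones in both media; right-hand side less left-hand side, taken between the reactant and the product, each at its lowest located minimum: that is either member's reaction energy; only the medium changes; the reaction energies stay electronic and at B3LYP-D3(BJ)/def2-SVP.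

The 4-pyridyl member's reaction energy in the gas phase amounts to -30.8 kcal/mol, the isopropoxy member's to -29.0 kcal/mol: a difference of 1.8 kcal/mol, and the 4-pyridyl member lies lower.

The 4-pyridyl member has a reaction energy of -32.6 kcal/mol in a conductor-like polarizable continuum model of acetonitrile, the isopropoxy member one of -31.5 kcal/mol: the 4-pyridyl member is lower in reaction energy by 1.1 kcal/mol.

The difference, the isopropoxy member's reaction energy less the 4-pyridyl member's, is what a formal exchange would cost or give: the isopropoxy member's reaction forwards together with the 4-pyridyl member's backwards.

Putting the conductor-like model of acetonitrile in place of the gas phase shifts the 4-pyridyl member's reaction energy by -1.8 kcal/mol and the isopropoxy member's by -2.5 kcal/mol; that takes the difference from +1.8 kcal/mol to +1.1 kcal/mol: a change of 0.7 kcal/mol.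

For this class the count runs over 368 pairs, which draw on 264 reactions: this change of medium shifts a reaction energy by 1.0 kcal/mol and the difference within a pair by 0.6 kcal/mol, median sizes; in eight pairs out of ten the difference changes by at most 1.1 kcal/mol; a lower member can be named in the gas phase in 303 pairs: in the conductor-like model of acetonitrile the same member is lower in 289, the other in none, and the call is too close in 14; this pair is part of that count.

On a further pair from this class, no correction is applied: the difference in the gas phase is taken over in the conductor-like model of acetonitrile, and eight times out of ten that misses by 1.1 kcal/mol or less; the lower member stays the lower in 289 of 303 pairs that can be ranked; single reaction energies are shifted more, but less than twice as much: 1.0 kcal/mol against 0.6 kcal/mol in the median; the counts compare one setting with the other and give no verdict on the continuum model.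

This pair's own difference changes by 0.7 kcal/mol between the two settings, within the rule's 1.1 kcal/mol; the 4-pyridyl member stays the lower member, in the gas phase and in the conductor-like model of acetonitrile.

How often such an estimate holds was counted on some computed cases of the class; for further cases it may hold less often.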